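`C/[N+:4]([O-:9])=[CH:1]/C#N.C[C:6]#[C:7]Br`

The bonds change within a ring of five atoms: C1, N4 and O9 from one partner, C6 and C7 from the other. The three-atom partner is `C/[N+:4]([O-:9])=[CH:1]/C#N`. Its carbon C1 carries a cyano group and a hydrogen, its nitrogen N4 carries a methyl group and a formal positive charge, and its oxygen O9 carries the formal negative charge. The two-atom partner is `C[C:6]#[C:7]Br`, an alkyne with a methyl group on C6 and a bromine atom on C7. The product `C[N:4]1[O:9][C:6](C)=[C:7](Br)[C@H:1]1C#N` is a five-membered heterocycle in which the atoms are joined in the sequence C1, N4, O9, C6, C7 and back to C1.

Comparison of the drawn structures fixes what has to happen. C1-C7 forms and O9-C6 forms; these are the two new bonds that close the ring. C1-N4 drops to a single bond, and the triple bond C7-C6 ends as the double bond of the ring. The bromine atom thus comes to stand next to the carbon with the cyano group, and the methyl group of the alkyne next to the ring oxygen.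

Several questions remain open once the bookkeeping is done. Does the ring close in a single passage over one saddle point, or is there a stop on the way? Where on the path does the transition state lie? How far has each new bond come at a given point, and how high is the climb?

Two conventions are needed for what comes next. On the bonding, by bond order is meant the Wiberg bond order in the IAO basis, by charge the IAO charge. On the energies, what follows is electronic energy at B3LYP-D3(BJ)/def2-SVP in the gas phase wherever nothing else is named, with each barrier counted from the complex of the two partners.

As to the shape of the profile, the path runs in one stage. The place to look near the reactant end is the pair of contacts between the ends of the three-atom unit and the two alkyne carbons: at 23% of the stretch of the path in which the bonds change the electronic energy at B3LYP-D3(BJ)/def2-SVP in the gas phase is 16.5 kcal/mol above the complex of the two partners, with C1-C7 at 2.43 Å (bond order 0.15), O9-C6 at 2.28 Å (0.16). The next thing to locate is the top of the profile, and the calculation finds that the transition state comes at 38% of the stretch of the path in which the bonds change. In terms of bond change, judged by how far the bond changes have come, the transition state is early. The height of that saddle point comes out as an 18.8 kcal/mol barrier in electronic energy above the complex of the two partners at B3LYP-D3(BJ)/def2-SVP in the gas phase. A single-point energy on the same geometry yields a 20.9 kcal/mol barrier in electronic energy above the complex of the two partners at ωB97M-V/def2-TZVP//B3LYP-D3(BJ)/def2-SVP in the gas phase.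

Beyond the saddle point the question becomes where each new bond passes its midpoint. For the carbon-carbon contact, C1-C7 is half changed at 51% of the stretch of the path in which the bonds change. For the oxygen-carbon contact, O9-C6 is half changed at 57% of that stretch. What remains to inspect is the ring on the product side of the path, where the same two distances and the energy are read again: at 75% of the stretch of the path in which the bonds change the electronic energy at B3LYP-D3(BJ)/def2-SVP in the gas phase is 3.1 kcal/mol below the complex of the two partners, with C1-C7 at 1.76 Å (bond order 0.79), O9-C6 at 1.76 Å (0.73).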